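Look at what sits around the reacting atoms in this step: `CC[S:5]([CH2:9][CH3:7])=[N:4]C(=O)c1cc(F)cc(F)c1>>[CH2:7]=[CH2:9].CC[S:5][NH:4]C(=O)c1cc(F)cc(F)c1`. Sulfur S5 carries two ethyl groups and a double bond to nitrogen N4, and one of those ethyl groups is the labelled one, with C9 on sulfur and C7 as its methyl end. What is on N4? An acyl group: a carbonyl carbon joined to a benzene ring with fluorine on both meta positions. C9 is a methylene carbon and C7 a methyl carbon, with no substituent on either beyond hydrogen, and H7 is one of the three hydrogens on C7.

The step drawn here, read from left to right, is a syn elimination of a sulfilimine over five centres, the nitrogen taking the beta hydrogen, giving an alkene and a sulfenamide.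

On the left you have one molecule, the sulfilimine `CC[S:5]([CH2:9][CH3:7])=[N:4]C(=O)c1cc(F)cc(F)c1`. On the right you have two: ethene, `[CH2:7]=[CH2:9]`, and the sulfenamide `CC[S:5][NH:4]C(=O)c1cc(F)cc(F)c1`. Which bond is new on the product side? H7-N4 forms: nitrogen N4, bare of hydrogen on the left, carries H7 on the right. Which bonds are gone? H7-C7 breaks and C9-S5 breaks, so S5 carries one ethyl group on the right. And what becomes of the two labelled carbons? C7-C9 rises to a double bond, and these two carbons are the carbons of ethene. The sulfur-nitrogen bond is drawn double on the left and single on the right.

Geometries, harmonic frequencies and energies are all computed at B3LYP-D3(BJ)/def2-SVP in the gas phase; throughout this class one molecule becomes two; for both reaction energies the reactant side's energy is taken off the product side's: a difference between the separate, relaxed molecules of the two sides. This step has an electronic reaction energy of 3.2 kcal/mol; with zero-point energy it stands at 0.6 kcal/mol: a correction of -2.6 kcal/mol. Every vibration keeps some energy even at absolute zero, its zero-point energy, and the correction is the change of that energy; one molecule ends as two, so some vibrations have turned into free motion, and the product side holds less zero-point energy. Leaving the class aside and counting all 8,900 computed steps in which one molecule becomes two, none larger than 27 non-hydrogen atoms, the middle one of the corrections is -3.7 kcal/mol; four in five stay between -5.0 kcal/mol and -2.4 kcal/mol; a step of an unknown class can go by the rule by the count of molecules: take 3.7 kcal/mol off its electronic reaction energy, with a margin of 1.3 kcal/mol. The 95 steps counted for this class have their median correction at -2.6 kcal/mol, and four in five of the corrections lie between -3.0 kcal/mol and -2.3 kcal/mol; this step's own correction lies inside that range. With the class known, take 2.6 kcal/mol off a further step's electronic reaction energy to get the one with zero-point energy, with a margin of 0.4 kcal/mol, and at least four in five of the counted corrections lie that near the median; both margins are on the correction between the two kinds of energy, neither on the level's own error. For this step the count of molecules alone leads to -0.5 kcal/mol, the calculation to 0.6 kcal/mol: a gap of 1.1 kcal/mol, inside the count's margin of 1.3 kcal/mol. With the class's median, 3.2 kcal/mol less 2.6 kcal/mol, the estimate for this step, 0.6 kcal/mol, meets the computed value to the tenth; of the two the class's rule lands nearer.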